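Start with what the drawing holds: `CC(=O)N(C)c1cccc([C:9]2=[CH:4][C:2](=[O:1])[C:10](=[O:8])[O:5]2)c1>>CC(=O)N(C)c1cccc([C:9]([CH:4]=[C:2]=[O:1])=[O:5])c1.[C-:10]#[O+:8]`. The ring of the reactant has five atoms, four carbons and one oxygen. C10 carries O8 and is bonded to O5 and C2. C2 carries O1, C4 bears a hydrogen, and C9 carries a benzene ring with an amide group meta to C9.

The step drawn here, read from left to right, is a loss of carbon monoxide from a furan-2,3-dione to an alpha-oxoketene.

What has to change? O5-C10 breaks, C10-C2 breaks, and C10 leaves with O8. O5-C9 rises to a double bond, C4-C9 drops to a single bond, C2-C4 rises to a double bond, and C10-O8 rises to a triple bond.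

None of that tells us what the barrier is, and a sceptic has to ask first what the word means here. Which kind of energy is being quoted? From which zero is it counted? Does either choice alter the number at all?

Barriers are counted from the reactant at its lowest located minimum; unless something else is named they are given in electronic energy, in the gas phase, at ωB97M-V/def2-TZVP//B3LYP-D3(BJ)/def2-SVP. On that convention the step has a barrier in electronic energy above the reactant at its lowest located minimum at ωB97M-V/def2-TZVP//B3LYP-D3(BJ)/def2-SVP in the gas phase that comes to 28.2 kcal/mol.

Is bare electronic energy the right quantity to quote? Zero-point energy is the next thing to ask about, and with it the step shows a barrier in electronic energy with zero-point energy above the reactant at its lowest located minimum at ωB97M-V/def2-TZVP//B3LYP-D3(BJ)/def2-SVP in the gas phase that comes to 25.4 kcal/mol. For enthalpy the calculation has a barrier in enthalpy above the reactant at its lowest located minimum at ωB97M-V/def2-TZVP//B3LYP-D3(BJ)/def2-SVP in the gas phase that comes to 26.1 kcal/mol.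

The free energy of activation is the difference in Gibbs energy between the transition state and the reactant at a stated temperature and standard state. What does that quantity come to here? The step carries a barrier in free energy (harmonic, 1 atm) above the reactant at its lowest located minimum at ωB97M-V/def2-TZVP//B3LYP-D3(BJ)/def2-SVP in the gas phase that comes to 24.1 kcal/mol.

Two choices remain open: how are the low modes treated, and which standard state applies? The treatment of the low modes brings a barrier in free energy (low modes after Grimme, 1 atm) above the reactant at its lowest located minimum at ωB97M-V/def2-TZVP//B3LYP-D3(BJ)/def2-SVP in the gas phase that comes to 24.5 kcal/mol. A switch of standard state brings a barrier in free energy (harmonic, 1 M) above the reactant at its lowest located minimum at ωB97M-V/def2-TZVP//B3LYP-D3(BJ)/def2-SVP in the gas phase that comes to 24.1 kcal/mol. With both choices made, the step stands at a barrier in free energy (low modes after Grimme, 1 M) above the reactant at its lowest located minimum at ωB97M-V/def2-TZVP//B3LYP-D3(BJ)/def2-SVP in the gas phase that comes to 24.5 kcal/mol.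

From where does all this count? Each figure so far starts at the reactant at its lowest located minimum. The path itself has a reactant end, with a minimum of its own, and that is a starting point in its own right. Counted from there, the step has a barrier in electronic energy above the minimum at the reactant end of the path at ωB97M-V/def2-TZVP//B3LYP-D3(BJ)/def2-SVP in the gas phase that comes to 28.2 kcal/mol.

Where does the step lead? The path has a reaction energy of 12.2 kcal/mol in electronic energy between the minima at the two ends of the path at ωB97M-V/def2-TZVP//B3LYP-D3(BJ)/def2-SVP in the gas phase. It also has a reaction energy of 19.1 kcal/mol in electronic energy between the minima at the two ends of the path at B3LYP-D3(BJ)/def2-SVP in the gas phase.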